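In the furan `CO[c:6]1[cH:9][cH:2]o[cH:5]1` a methoxy group sits on C6, next to the ring carbon C5, while C2 and C5 each flank the ring oxygen. In the acrylate `COC(=O)[CH:3]=[CH2:7]` the ester group stands on C3, and C7 is an unsubstituted methylene end. Two bonds form, C2-C7 and C5-C3, and they close the oxygen-bridged bicycle `COC(=O)[C@@H:3]1[C@H:5]2O[C@H:2]([CH:9]=[C:6]2OC)[CH2:7]1`. In the same step C2-C9, C6-C5 and C7-C3 each drop to a single bond, and C9-C6 rises to a double bond that still carries the methoxy group. At the transition state the reacting atoms form a ring of six atoms, in the endo arrangement with the ester s-cis.

From the structures alone the forecaster reasoned that a furan would be a reluctant four-atom partner, since the addition should cost it the stabilisation of its cyclic conjugation. It reasoned that the methoxy group should narrow the orbital gap to the acrylate, so the climb was expected to come out somewhat below that of an unsubstituted furan. For the reaction energy the forecaster argued that the exchange of two pi bonds for two sigma bonds should release energy. It thought that the lost ring stabilisation and the tension of the new bicycle would cancel part of this, while the enol ether kept in the product should give a small part back.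

A number for the climb needs a convention: barriers are counted from the separated molecules; unless something else is named they are given in electronic energy, in the gas phase, at ωB97M-V/def2-TZVP//B3LYP-D3(BJ)/def2-SVP. On that footing the saddle point stands as a 13.2 kcal/mol barrier in electronic energy above the separated molecules at ωB97M-V/def2-TZVP//B3LYP-D3(BJ)/def2-SVP in the gas phase. The blind forecast of 18.0 kcal/mol for the barrier in electronic energy above the separated molecules at ωB97M-V/def2-TZVP//B3LYP-D3(BJ)/def2-SVP in the gas phase lies 4.8 kcal/mol over the calculated value. The product side is described by a reaction energy in electronic energy between the separate, relaxed molecules of the two sides at ωB97M-V/def2-TZVP//B3LYP-D3(BJ)/def2-SVP in the gas phase that comes to -21.3 kcal/mol. As to this second quantity, the blind forecast of -17.0 kcal/mol for the reaction energy in electronic energy between the separate, relaxed molecules of the two sides at ωB97M-V/def2-TZVP//B3LYP-D3(BJ)/def2-SVP in the gas phase lies 4.3 kcal/mol over the calculated value.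

The starting point of the count is the next setting. The two partners can meet in a complex on the way to the saddle point, and from there the calculation finds an 18.7 kcal/mol barrier in electronic energy above the complex of the two partners at ωB97M-V/def2-TZVP//B3LYP-D3(BJ)/def2-SVP in the gas phase. At the level of the geometry itself, counted from the complex of the two partners the barrier in electronic energy at B3LYP-D3(BJ)/def2-SVP in the gas phase is 8.6 kcal/mol higher than counted from the separated molecules. One caution: in a basis of this size each partner borrows the other's basis functions once the two are close, which lowers the complex and the transition state by a few kcal/mol against the separated molecules (basis-set superposition).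

The remaining setting is the level applied to the fixed geometries: with the saddle point and the minima on both sides kept as optimised at B3LYP-D3(BJ)/def2-SVP, the barrier in electronic energy above the separated molecules in the gas phase comes to 8.2 kcal/mol at B3LYP-D3(BJ)/def2-SVP, 7.9 kcal/mol at B3LYP-D3(BJ)/6-31G(d), 9.0 kcal/mol at M06-2X/6-31G(d), 13.5 kcal/mol at ωB97X-D/6-311+G(d,p) and 13.2 kcal/mol at ωB97M-V/def2-TZVP. Against the geometry's own level, in electronic energy in the gas phase, the change from B3LYP-D3(BJ)/def2-SVP to B3LYP-D3(BJ)/6-31G(d)//B3LYP-D3(BJ)/def2-SVP moves the barrier, counted from the separated molecules, by 0.4 kcal/mol, which counts as about the same. Likewise, in electronic energy in the gas phase, the change from B3LYP-D3(BJ)/def2-SVP to M06-2X/6-31G(d)//B3LYP-D3(BJ)/def2-SVP moves the barrier, counted from the separated molecules, by 0.8 kcal/mol, which counts as about the same. For the range-separated functional with the triple-zeta basis, in electronic energy in the gas phase, the change from B3LYP-D3(BJ)/def2-SVP to ωB97X-D/6-311+G(d,p)//B3LYP-D3(BJ)/def2-SVP raises the barrier, counted from the separated molecules, by 5.2 kcal/mol.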